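`C1[C@@H]2C[C@H:4]([C:6]#[N:5])N12`

As drawn, C4 carries a cyano group, one hydrogen, a ring methylene and the ring nitrogen: `C1[C@@H]2C[C@H:4]([C:6]#[N:5])N12>>C1[C@@H]2C[C@H:4]([N+:5]#[C-:6])N12`. The steps classed with this one are steps that start from one molecule, taken from two public data sets and computed anew; they share one pattern of bonds with it: a carbon-nitrogen bond forms and a carbon-carbon bond breaks. Of a structure only the changing bonds, and which of them have an atom in common, decide on membership; 10 non-hydrogen atoms is the largest member's size.

The reactant is a fused bicycle with five ring atoms. Its three-membered ring is made of the ring nitrogen, a methylene carbon and a methine carbon. Its four-membered ring is made of that same nitrogen, that same methine carbon, another methylene carbon and C4. The two rings share the bond between the nitrogen and the methine carbon. The ring nitrogen has three bonds to ring carbons and bears no hydrogen. Outside the rings hangs the cyano group: C6 is bonded to C4 and tied to N5 by a triple bond, and N5 is the terminal atom. The reactant carries no formal charges. Two bonds change, and C4 is an end of both: C6-C4 breaks and N5-C4 forms. The new group on C4 is an isocyano group, attached through N5, which now bears a formal positive charge, while the terminal C6 bears a formal negative charge.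

Both barriers count from the minimum at the reactant end of the path, at B3LYP-D3(BJ)/def2-SVP in the gas phase, with geometries and harmonic frequencies of that level; in this class one molecule passes through the saddle point. No vibration is ever at rest; what all of them keep at absolute zero is the zero-point energy, and its change enters the barrier. With zero-point energy the barrier of this step reads 59.2 kcal/mol, in electronic energy 61.1 kcal/mol: they differ by the correction, -1.9 kcal/mol. 250 of this class's steps give a median correction of -2.1 kcal/mol; their middle four fifths span -3.1 kcal/mol to -1.7 kcal/mol; the step told here lies inside that range. With only the electronic barrier of a further step in hand: take off 2.1 kcal/mol, keep 1.0 kcal/mol as margin; at least four of five counted steps lay inside. On this step the rule predicts 59.0 kcal/mol, the calculation finds 59.2 kcal/mol, 0.2 kcal/mol away, inside the margin.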